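Bonds to make and break in `C[Si](C)(C)OC[CH2:7][C:2](=O)[N:5]=[N+:3]=[N-:8]>>C[Si](C)(C)OC[CH2:7][N:5]=[C:2]=O.[N:3]#[N:8]`: C7-N5 forms, while C7-C2 and N5-N3 break. That is one new bond and two lost ones. C7 leaves C2 and lands on N5. C2-N5 rises to a double bond. N3-N8 goes from double to triple as drawn, and those two nitrogens leave as `N#N`. The silyl ether end of the chain carries no changing bond, and I set it aside. As drawn, from left to right, this step is a Curtius rearrangement.

The structures give me the bonds. They give me no height. I take the saddle point and the minima on both sides as optimised at B3LYP-D3(BJ)/def2-SVP. Every other level I use is a single point on those geometries. That leaves me three questions. How high is the saddle point at each level? What does each level give for the whole step? How far does each level stand from the geometry's own?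

What follows is electronic energy at B3LYP-D3(BJ)/def2-SVP in the gas phase wherever nothing else is named, with each barrier counted from the reactant at its lowest located minimum. To carry C7 across to N5 and shed N3 and N8, the step needs a 35.2 kcal/mol barrier in electronic energy above the reactant at its lowest located minimum at B3LYP-D3(BJ)/def2-SVP in the gas phase. For the whole step I write down a reaction energy in electronic energy between the separate, relaxed molecules of the two sides at B3LYP-D3(BJ)/def2-SVP in the gas phase that comes to -44.7 kcal/mol.

That pair is my reference. Now I keep the functional and change the basis set. The saddle point now stands at a 29.7 kcal/mol barrier in electronic energy above the reactant at its lowest located minimum at B3LYP-D3(BJ)/def2-TZVP//B3LYP-D3(BJ)/def2-SVP in the gas phase. For the two sides I note a reaction energy in electronic energy between the separate, relaxed molecules of the two sides at B3LYP-D3(BJ)/def2-TZVP//B3LYP-D3(BJ)/def2-SVP in the gas phase that comes to -49.6 kcal/mol. In electronic energy in the gas phase, the change from B3LYP-D3(BJ)/def2-SVP to B3LYP-D3(BJ)/def2-TZVP//B3LYP-D3(BJ)/def2-SVP lowers the barrier, counted from the reactant at its lowest located minimum, by 5.5 kcal/mol.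

I move on to a third basis set. Here the step needs a 30.7 kcal/mol barrier in electronic energy above the reactant at its lowest located minimum at B3LYP/6-31G(d)//B3LYP-D3(BJ)/def2-SVP in the gas phase. Its two sides are separated by a reaction energy in electronic energy between the separate, relaxed molecules of the two sides at B3LYP/6-31G(d)//B3LYP-D3(BJ)/def2-SVP in the gas phase that comes to -49.0 kcal/mol. In electronic energy in the gas phase, the change from B3LYP-D3(BJ)/def2-SVP to B3LYP/6-31G(d)//B3LYP-D3(BJ)/def2-SVP lowers the barrier, counted from the reactant at its lowest located minimum, by 4.5 kcal/mol.

Next I hold that basis set and take another functional. The saddle point now carries a 31.5 kcal/mol barrier in electronic energy above the reactant at its lowest located minimum at M06-2X/6-31G(d)//B3LYP-D3(BJ)/def2-SVP in the gas phase. The whole step comes with a reaction energy in electronic energy between the separate, relaxed molecules of the two sides at M06-2X/6-31G(d)//B3LYP-D3(BJ)/def2-SVP in the gas phase that comes to -50.3 kcal/mol. In electronic energy in the gas phase, the change from B3LYP-D3(BJ)/def2-SVP to M06-2X/6-31G(d)//B3LYP-D3(BJ)/def2-SVP lowers the barrier, counted from the reactant at its lowest located minimum, by 3.7 kcal/mol.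

One level remains, a further functional with the basis set of my second level. I write down a 35.0 kcal/mol barrier in electronic energy above the reactant at its lowest located minimum at PBE0-D3(BJ)/def2-TZVP//B3LYP-D3(BJ)/def2-SVP in the gas phase. Beside it goes a reaction energy in electronic energy between the separate, relaxed molecules of the two sides at PBE0-D3(BJ)/def2-TZVP//B3LYP-D3(BJ)/def2-SVP in the gas phase that comes to -44.4 kcal/mol. In electronic energy in the gas phase, the change from B3LYP-D3(BJ)/def2-SVP to PBE0-D3(BJ)/def2-TZVP//B3LYP-D3(BJ)/def2-SVP moves the barrier, counted from the reactant at its lowest located minimum, by 0.2 kcal/mol, which counts as about the same.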